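Which bonds have to be made and broken in `[BH3-:4][NH3+:8].CC(C)(C)/[CH:7]=[N:6]/C>>[BH2:4][NH2:8].CC(C)(C)[CH2:7][NH:6]C`? The step drawn here, read from left to right, is a transfer of two hydrogens from an amine borane to an imine. Start on the left. What is `[BH3-:4][NH3+:8]`? It is the amine borane: B4 and N8 are joined, each carries three hydrogens, B4 has a formal negative charge and N8 a formal positive one. The imine `C/[N:6]=[CH:7]/C(C)(C)C` has C7 doubly bonded to N6; C7 carries one hydrogen and a tert-butyl group, N6 a methyl group. Which bonds are new on the right? H4-C7 and H8-N6 form, while B4-H4 and H8-N8 break: H4 passes from B4 to C7, and H8 passes from N8 to N6. C7-N6 drops to a single bond. What do you find on the product side? `[BH2:4][NH2:8]` has two hydrogens on B4 and two on N8, with both formal charges gone. `C[NH:6][CH2:7]C(C)(C)C` is an amine: C7 carries two hydrogens beside its tert-butyl group, and N6 carries one hydrogen beside its methyl group.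

The geometries come from B3LYP-D3(BJ)/def2-SVP and stay the same at both levels; a reaction energy is the difference between the separate, relaxed molecules of the two sides; the energies are electronic, in the gas phase. From M06-2X/def2-TZVP to ωB97M-V/def2-TZVP this step's reaction energy goes from -28.2 kcal/mol to -27.0 kcal/mol, a shift of +1.2 kcal/mol. In this class, with 127 steps counted, the median shift is +1.2 kcal/mol, with eight of ten between +0.8 kcal/mol and +1.6 kcal/mol; among those counted, this step lies inside that span. Given a further step of the class, the reaction energy at ωB97M-V/def2-TZVP is estimated as the one at M06-2X/def2-TZVP plus 1.2 kcal/mol; the margin is 0.4 kcal/mol, as far as that span reaches from the median; the margin tells how well the one level can stand in for the other in this class, not how accurate either is. Worked on this step, -28.2 kcal/mol plus 1.2 kcal/mol makes -27.0 kcal/mol: the value at ωB97M-V/def2-TZVP, to the tenth.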